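`CC[C:6]1=[C:10](C)[C@H:8]2[N:1]=[N:9][C@:11]1(C)[N:3]=[N:4]2>>CC[c:6]1[c:11](C)[n:9][n:1][cH:8][c:10]1C.[N:4]#[N:3]`

`CS[C:6]1=[C:10](C)[C@H:8]2[N:1]=[N:9][C@:11]1(C)[N:3]=[N:4]2>>CS[c:6]1[c:11](C)[n:9][n:1][cH:8][c:10]1C.[N:4]#[N:3]`

The pair shown is made of two reactions of a single class: from left to right as drawn, a retro-Diels-Alder loss of dinitrogen from the bicyclic adduct of an azine and an alkyne each time.

One group separates the two reactions: the ethyl member bears an ethyl group on C6, and the methylthio member bears a methylthio group there, bound through its sulfur. On the left-hand side of each reaction stands a single bicyclic molecule, in which the bridgeheads C8 and C11 are linked by three bridges of two atoms: through C10 and C6, through N1 and N9, and through N4 and N3. On the right-hand side stand two molecules: dinitrogen, made of N3 and N4, and a six-membered ring of four carbons and two adjacent nitrogens, with C6, C11, N9, N1, C8 and C10 in that sequence around it. Two bonds are gone in both members: C11-N3 and N4-C8. N3-N4, double on the left, is a triple bond on the right. C11-N9, C11-C6, C8-N1 and C8-C10, single on the left, have double-bond character in the new ring on the right. N1-N9, double on the left, is a bond of that ring as well. On both sides the changed group stands on C6. That atom is next to C11, an end of one broken bond, and C10 lies between it and C8, an end of the other.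

The reaction energies compared are electronic ones, from the single level B3LYP-D3(BJ)/def2-SVP; lower means more negative or less positive, and a lower member is named only where the two differ by more than 1.0 kcal/mol; the structures of reactants and products were optimised once, in the gas phase, and both media use them; one definition serves both members: right-hand side less left-hand side, taken between the separate, relaxed molecules of the two sides.

The reaction energies in the gas phase are -59.0 kcal/mol (the ethyl member) and -57.3 kcal/mol (the methylthio member); the ethyl member's reaction energy is the lower of the two, by 1.7 kcal/mol.

In a conductor-like polarizable continuum model of acetonitrile the reaction energy of the ethyl member is -61.0 kcal/mol and that of the methylthio member -58.8 kcal/mol: a difference of 2.2 kcal/mol, and the ethyl member lies lower.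

The difference, the methylthio member's reaction energy less the ethyl member's, is what a formal exchange would cost or give: the methylthio member's reaction forwards together with the ethyl member's backwards.

The shifts from the gas phase to the conductor-like model of acetonitrile are -2.0 kcal/mol (the ethyl member) and -1.5 kcal/mol (the methylthio member); that takes the difference from +1.7 kcal/mol to +2.2 kcal/mol: a change of 0.5 kcal/mol.

For 48 pairs from 35 reactions of the class, the median shift of a reaction energy is 1.8 kcal/mol in size, the median change of a difference 0.2 kcal/mol; eight in ten differences change by 0.5 kcal/mol or less; a lower member is named in the gas phase in 26 pairs; in the conductor-like model of acetonitrile that member stays lower in 25, gives way in none, and the call is too close in 1; that count includes this pair.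

If the pair is a new one of this class, take the difference in the conductor-like model of acetonitrile to be its value in the gas phase: within 0.5 kcal/mol of that value eight times out of ten; the lower member stays the lower in 25 of 26 pairs that can be ranked; one reaction energy alone shifts by 1.8 kcal/mol in the median, at least double the 0.2 kcal/mol of a difference; what is measured is the change of medium, not the error of the continuum model.

Held against that rule, this pair's difference changes by 0.5 kcal/mol, within the rule's 0.5 kcal/mol; the ethyl member stays the lower member, in the gas phase and in the conductor-like model of acetonitrile.

How often such an estimate holds was counted on some computed cases of the class; for further cases it may hold less often.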